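Which bonds have to be made and broken in `C[Si](C)(C)[C:7](=[CH2:4])[CH2:1][Se@@:3](C)=[O:2]>>C[Si](C)(C)[C:7]([CH2:4][O:2][Se:3]C)=[CH2:1]`? The step drawn here, read from left to right, is a [2,3]-sigmatropic rearrangement of an allylic sulfoxide or selenoxide (the Mislow-Evans type). The bond to make is C4-O2, and the bond to break is C1-Se3.

You have one molecule here, `[CH2:4]=[C:7]([CH2:1][Se@@:3](C)=[O:2])[Si](C)(C)C`, and every atom that reacts belongs to it. What does its carbon part look like? C4 is a methylene end, joined by a double bond to C7, and C7 is joined by a single bond to C1, a second methylene group. What else sits on C7? A trimethylsilyl group, and that is the one substituent on the reacting carbons: C1 and C4 each carry two hydrogens.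

Now look at selenium. Se3 is bonded to C1, to a methyl group and, as drawn, by a double bond to O2, and the reactant is drawn with a defined configuration at Se3. O2 has no other partner. Where do the two atoms of the new bond stand in the reactant? C4 and O2 are the two ends of the chain C4, C7, C1, Se3, O2.

What changes besides the two bonds you have already named? C7-C1 rises to a double bond. C4-C7 drops to a single bond. Se3-O2 drops to a single bond. All of this belongs to the same step, and at the saddle point the reacting atoms form a ring of five atoms.

And what is new in the product, `[CH2:1]=[C:7]([CH2:4][O:2][Se:3]C)[Si](C)(C)C`? C4 now bears O2, O2 links C4 to Se3, Se3 bears O2 and its methyl group, and C1 is now the methylene end on C7.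

Counted from the reactant at its lowest located minimum; in this class one molecule passes through the saddle point; all at B3LYP-D3(BJ)/def2-SVP in the gas phase, the geometries and harmonic frequencies too. The energy that vibrations keep at absolute zero, the zero-point energy, differs between starting point and saddle point: that difference is added. The barrier goes from 13.0 kcal/mol in electronic energy to 12.2 kcal/mol with zero-point energy: by -0.8 kcal/mol. In the 114 reactions counted for this class the median correction is -0.7 kcal/mol, four in five from -1.0 kcal/mol to -0.5 kcal/mol. Among these reactions a correction of -0.7 kcal/mol brought the electronic barrier to the one with zero-point energy, within a margin of 0.3 kcal/mol, in at least four cases in five. 13.0 kcal/mol less 0.7 kcal/mol leaves 12.3 kcal/mol; computed: 12.2 kcal/mol; the gap, 0.1 kcal/mol, lies inside the margin.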